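`O=c1o[cH:1][cH:6][cH:8][cH:3]1.CS(=O)(=O)/[CH:7]=[CH:9]/C>>CS(=O)(=O)[C@H:7]1[C@@H:3]2C(=O)O[C@@H:1]([CH:6]=[CH:8]2)[C@@H:9]1C`

`O=c1o[cH:1][cH:6][cH:8][cH:3]1.CCOC(=O)/[CH:7]=[CH:9]/C>>CCOC(=O)[C@@H:7]1[C@H:3]2C(=O)O[C@H:1]([CH:6]=[CH:8]2)[C@H:9]1C`

As drawn, from left to right, either reaction is a Diels-Alder reaction of a 2-pyrone with an alkene.

The single change between the two structures lies on the alkene: the methylsulfonyl member carries a methylsulfonyl group on C7, and the ethoxycarbonyl member carries an ethoxycarbonyl group on that atom. C7 acquires a new carbon-carbon bond in the reaction, so the changed group sits directly on a reacting atom. The rest of the drawing is common to both members. The pyrone is a six-membered ring of five carbons and one oxygen, with a carbonyl group beside the ring oxygen. Its other four ring carbons make up the diene, in the sequence C1, C6, C8, C3: C1 is bonded to the ring oxygen and C3 to the carbonyl carbon. In the alkene, C7 and C9 share the double bond, each holds one hydrogen, and C9 bears a methyl group, trans to the group on C7. In both reactions C3-C7 forms and C1-C9 forms, and no bond breaks. C7-C9 drops to a single bond, as do C3-C8 and C6-C1, while C8-C6 rises to a double bond. Each product is a bridged bicyclic lactone with a new six-membered carbocycle. Its bridgehead carbons, C1 and C3, are linked by three two-atom bridges: the ring oxygen with the carbonyl carbon, the alkene carbons C6 and C8, and the saturated carbons C9 and C7.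

All barriers here are electronic energies in the gas phase; each structure is the one optimised at B3LYP-D3(BJ)/def2-SVP, whatever the level of its energy; which barrier is the lower is said only for gaps over 1.0 kcal/mol; the zero of both barriers is the separated molecules.

The barriers at B3LYP/def2-SVP are 25.1 kcal/mol for the methylsulfonyl member and 26.5 kcal/mol for the ethoxycarbonyl member; between the two lies a gap of 1.4 kcal/mol, the methylsulfonyl member being the lower.

At B3LYP-D3(BJ)/def2-SVP one finds a barrier of 11.5 kcal/mol for the methylsulfonyl member and of 13.9 kcal/mol for the ethoxycarbonyl member; the methylsulfonyl member's is the lower by 2.4 kcal/mol.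

The methylsulfonyl member's barrier moves by -13.6 kcal/mol from B3LYP/def2-SVP to B3LYP-D3(BJ)/def2-SVP, the ethoxycarbonyl member's by -12.6 kcal/mol; the ethoxycarbonyl member's barrier less the methylsulfonyl member's makes a gap of +1.4 kcal/mol before the change and of +2.4 kcal/mol after, a move of 1.0 kcal/mol.

Among 178 counted pairs that 125 reactions of the class form, barriers move by 11.0 kcal/mol in the median, gaps by 0.8 kcal/mol, each taken without its sign; in eight of ten pairs the gap moves by 1.4 kcal/mol at most; counted over the 122 pairs whose gap is called at B3LYP/def2-SVP: the same order at B3LYP-D3(BJ)/def2-SVP in 107, the other order in 1, too close to call in 14; the count holds this pair too.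

For a further pair of this class, take the gap at B3LYP/def2-SVP as the estimate of the gap at B3LYP-D3(BJ)/def2-SVP, usually to within 1.4 kcal/mol; the barriers themselves move at least twice as far: 11.0 kcal/mol in the median against 0.8 kcal/mol; the 1.4 kcal/mol comes from the spread of the gaps' moves and holds nothing of the error of either level.

The gap of this pair moves by 1.0 kcal/mol, which lies within the 1.4 kcal/mol of eight in ten; the methylsulfonyl member has the lower barrier at B3LYP/def2-SVP and at B3LYP-D3(BJ)/def2-SVP alike: the order holds.

How often such an estimate holds was counted on some computed cases of the class; for further cases it may hold less often.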